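Which bonds have to be made and which change their order in `CC[C:6]#[N+:5][N-:8]C.N#C[C:3]#[C:1]C#N>>CC[c:6]1[n:5][n:8](C)[c:1](C#N)[c:3]1C#N`, and what barrier does the calculation give for this step? As drawn, from left to right, this step is a 1,3-dipolar cycloaddition of a nitrile imine to an alkyne.

The bonds to be made are C6-C3 and N8-C1. The bonds that change their order are C6-N5 and C3-C1, each drawn triple on the left and each kept as a bond of the product. The nitrile imine `CC[C:6]#[N+:5][N-:8]C` brings a chain of three reacting atoms, C6, N5 and N8. C6 bears an ethyl group and is triple-bonded to N5. N5 carries the positive formal charge and bears no substituent; it is joined to N8, which carries the negative formal charge and bears a methyl group. C6 and N8, the two ends of this chain, take up the new bonds, and N5 in the middle takes up none. The alkyne `N#C[C:3]#[C:1]C#N` is an unbranched chain of four carbons and two nitrogens. C1 and C3 are its two inner carbons, and each bears one cyano group. The molecule reads the same from either end, so exchanging C1 and C3 gives the same product. None of the five reacting atoms bears a hydrogen, and every atom of both molecules ends up in the one product. New in `CC[c:6]1[n:5][n:8](C)[c:1](C#N)[c:3]1C#N` is a five-membered ring of C6, N5, N8, C1 and C3, closed by C6-C3 and N8-C1, and it carries no formal charge. In this ring C6 bears the ethyl group, N8 the methyl group, and C1 and C3 one cyano group each.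

Counted from the complex of the two partners: electronic energies, gas phase, geometries from B3LYP-D3(BJ)/def2-SVP throughout. Counted from the separated molecules this step's barrier at B3LYP-D3(BJ)/def2-SVP is negative, -7.7 kcal/mol: the two first bind to a complex 10.3 kcal/mol below them, and the saddle point still lies below where they started; so the barriers here count from that complex. The depth of the complex is no sharp number here: in a double-zeta basis close partners borrow each other's basis functions, and that lowers both the complex and the transition state by a few kcal/mol against the separated molecules. From B3LYP-D3(BJ)/def2-SVP to ωB97M-V/def2-TZVP this step's barrier goes from 2.6 kcal/mol to 2.3 kcal/mol: by -0.3 kcal/mol. The 153 steps of its class computed alike show +1.8 kcal/mol in the median for that change, eight of ten between +0.7 kcal/mol and +2.9 kcal/mol: this step lies under the lower end of that span. A next step of this class computed alike: its barrier at B3LYP-D3(BJ)/def2-SVP plus the class's median, give or take 1.1 kcal/mol, is what to expect at ωB97M-V/def2-TZVP: it held in eight of ten or more of these steps. This step's own sum, 4.4 kcal/mol, misses its barrier at ωB97M-V/def2-TZVP by 2.1 kcal/mol: more than the allowance; taken as it is, the barrier at B3LYP-D3(BJ)/def2-SVP misses that at ωB97M-V/def2-TZVP by 0.3 kcal/mol; this step is itself among the 153 steps counted.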